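The forecaster's attention went at once to the reaction as drawn: `C[Si](C)(C)C[C:1]#[C:7][C@H:3](C)[O:5][S:9]C>>C[Si](C)(C)C[C:1]([S@:9](C)=[O:5])=[C:7]=[CH:3]C`. The step drawn here, read from left to right, is a [2,3]-sigmatropic rearrangement of a propargylic sulfenate to an allenyl sulfoxide.

In the reactant, O5 links S9, which bears a methyl group, to C3, which bears a methyl group and a hydrogen. C3 is joined to the alkyne carbon C7, and the triple bond runs on to C1, which carries the trimethylsilylmethyl group. In the product, S9 is bonded to C1 and keeps its methyl group, O5 is the oxygen of the sulfoxide, and C1, C7 and C3 make up an allene. The new bond C1-S9 forms and C3-O5 breaks. C7-C3 rises to a double bond, O5-S9 rises to a double bond, and C1-C7 is drawn triple on the left and double on the right. The reacting atoms C1, C7, C3, O5 and S9 form a ring of five atoms at the transition state.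

The forecaster reasoned that the sulfur lone pair would attack C1 and that C3-O5 would cleave in the same step. It pictured the electrons moving in a single suprafacial loop around the ring. The forecaster concluded that no charged intermediate would be needed. The forecaster inferred that the barrier should be kept down on that account. It judged that neither substituent would burden the compact ring. The forecaster assumed that the lone methyl group on sulfur would leave the approach to C1 open. It reasoned that the new sulfur-oxygen double bond and carbon-sulfur bond would outweigh the weak single bonds lost, and that this should keep the transition state from coming too late. The forecaster expected the breaking carbon-oxygen bond to be stretched at the saddle point. The forming carbon-sulfur bond would still be long, with the sulfur not yet close to C1. The forecaster judged that bond breaking and bond making would be roughly balanced, and it concluded that the transition state would be central.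

The optimised geometries come next, beginning with the bond being made. The calculation has C1-S9 measuring 1.86 Å at the product end of the path and C1-S9 measuring 2.36 Å at the transition state. The forecast of 2.40 Å for C1-S9 is 0.04 Å longer than the calculated value and counts as a hit. For the bond being broken, the structures along the path give C3-O5 measuring 1.44 Å at the reactant end of the path and C3-O5 measuring 2.02 Å at the transition state. The forecast of 1.95 Å for C3-O5 is 0.07 Å shorter than the calculated value and counts as a hit.

How far have the bonds come at the saddle point? Here the bond orders are of Wiberg's kind, in the IAO basis and the charges are IAO charges, at B3LYP-D3(BJ)/def2-SVP. The optimised structure shows a C1-S9 bond order of 0.36 at the transition state and a C3-O5 bond order of 0.37. Elsewhere in the ring it carries a C7-C3 bond order of 1.44, an O5-S9 bond order of 1.15 and a C1-C7 bond order of 2.29.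

S9 and O5 stay bonded along the whole path, and the charges at the two ends of that bond can be read side by side. For the sulfur end, the values are 0.32 e on S9 at the reactant end of the path and 0.68 e on S9 at the transition state. The oxygen end has -0.51 e on O5 at the reactant end of the path and -0.70 e on O5 at the transition state.

Progress along the path can be stated bond by bond. C1-S9 stands at 45% of its change in bond order, and C3-O5 stands at 61% of its change in bond order. The two forming and breaking bonds have made 53% of their change in bond order on average. The structure has a synchronicity of 0.85 at the transition state. The blind forecast that the transition state would be central holds: the transition state is central. The path has a single stage.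

How high is the climb? In what follows, unless something else is named, barriers are counted from the minimum at the reactant end of the path and given in electronic energy, in the gas phase, at ωB97M-V/def2-TZVP//B3LYP-D3(BJ)/def2-SVP. The step comes with a 2.6 kcal/mol reaction energy at ωB97M-V/def2-TZVP//B3LYP-D3(BJ)/def2-SVP in the gas phase, in electronic energy, between the minima at the two ends of the path. Going from the gas phase to the SMD (solvation model based on density) continuum model of acetonitrile at B3LYP-D3(BJ)/def2-SVP, in electronic energy, moves the barrier, counted from the reactant at its lowest located minimum, by 0.3 kcal/mol: the two values count as about the same. Going from the gas phase to the SMD (solvation model based on density) continuum model of toluene at B3LYP-D3(BJ)/def2-SVP, in electronic energy, moves the barrier, counted from the reactant at its lowest located minimum, by 0.1 kcal/mol: the two values count as about the same. The barrier in electronic energy above the minimum at the reactant end of the path in the gas phase, always with the saddle point and the minima on both sides as optimised at B3LYP-D3(BJ)/def2-SVP, comes to 22.8 kcal/mol at B3LYP-D3(BJ)/def2-SVP, 30.0 kcal/mol at M06-2X/6-311+G(d,p), 26.9 kcal/mol at M06-2X/def2-TZVP, 24.3 kcal/mol at ωB97X-D/def2-TZVP and 24.7 kcal/mol at ωB97M-V/def2-TZVP. The blind forecast of 18.0 kcal/mol for the barrier in electronic energy above the minimum at the reactant end of the path at ωB97M-V/def2-TZVP//B3LYP-D3(BJ)/def2-SVP in the gas phase lies 6.7 kcal/mol under the calculated value. By experiment this kind of rearrangement runs downhill, even where a calculation makes it uphill: in solution, propargylic sulfenates as a rule turn wholly into the allenyl sulfoxides.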